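On seeing `COC(=O)C[C:7]#[N+:4][S-:9].CC(=O)O[CH:5]=[CH2:8]>>COC(=O)C[C:7]1=[N:4][S:9][CH2:8][C@H:5]1OC(C)=O`, the forecaster reasoned that C7 and S9 would add across the double bond between C5 and C8 to close a five-membered ring.

The step drawn here, read from left to right, is a 1,3-dipolar cycloaddition of a nitrile sulfide to an alkene.

Partner A is `COC(=O)C[C:7]#[N+:4][S-:9]`, which bears N4, C7 and S9, and partner B is `[CH2:8]=[CH:5]OC(C)=O`, which bears C5 and C8.

What do the drawn structures show? Partner A is a chain: a methyl ester, a methylene group, then C7, N4 and S9 in a row, with a formal positive charge on N4 and a formal negative charge on S9. Partner B has an acetoxy group on C5 and a methylene end at C8. In the product, C7, N4, S9, C8 and C5 make up a five-membered ring. C7-C5 forms and S9-C8 forms in the same step, and C5-C8 drops to a single bond. C7-N4 is drawn triple in partner A and double in the product. The acetoxy group stays on C5, and the ester-bearing methylene group stays on C7.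

How long should the two new bonds be at the saddle point? The forecaster reasoned that a contact between two small atoms with good orbital overlap would be the tighter one. It expected that contact to be C7-C5. The forecaster argued that large sulfur would keep S9-C8 long even when that bond was reasonably advanced.

Where on the path should the saddle point lie? The forecaster judged that both forming bonds would still be distant from their final lengths. It expected the pi system of the alkene to be only partly disrupted, and it concluded that the transition state would be early.

How high should the climb be? The forecaster reasoned that a reactive dipole in an exothermic addition should hold the barrier down. It expected the cost of organising two partners into a cyclic array to add to the climb from the pre-reaction complex.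

Now to the optimised saddle point. The structure has C7-C5 at 2.25 Å at the transition state. The forecast of 2.15 Å for C7-C5 was 0.10 Å too short, which counts as a hit. For the sulfur contact, the calculation places S9-C8 at 2.66 Å. The forecast of 2.55 Å for S9-C8 was 0.11 Å too short, which counts as a hit. At the other end of the path stand C7-C5 at 1.53 Å at the product end of the path and S9-C8 at 1.85 Å.

How far have the bonds come at that point? By bond order is meant the Wiberg bond order in the IAO basis, by charge the IAO charge, at B3LYP-D3(BJ)/def2-SVP. The saddle point shows C7-C5 with a bond order of 0.29 at the transition state and S9-C8 with a bond order of 0.30. The two bonds that the partners bring stand beside them, C7-N4 with a bond order of 2.17 and C5-C8 with a bond order of 1.60. The two forming bonds have made 31% of their change in bond order on average. C7-C5 and S9-C8 are about equally far along at the transition state. The path runs in one stage. Concerning its position, the blind forecast that the transition state would be early holds: the saddle point is early.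

Does charge cross between the partners on the way up? Partner A has given up 0.04 e of charge at the transition state, and partner B has taken up 0.04 e of charge at the transition state. The sulfur atom carries a charge of -0.12 e on S9 at the reactant end of the path and a charge of 0.05 e on S9 at the transition state.

Energies come next. The level is ωB97M-V/def2-TZVP//B3LYP-D3(BJ)/def2-SVP in the gas phase and the energies are given in free energy (harmonic, 1 M), unless something else is named; a barrier is counted from the complex of the two partners.

Which pair of frontier orbitals matters here? Partner A offers the HOMO of partner A at -5.8 eV at B3LYP-D3(BJ)/def2-SVP and the LUMO of partner A at -0.5 eV at B3LYP-D3(BJ)/def2-SVP. Partner B offers the HOMO of partner B at -7.0 eV at B3LYP-D3(BJ)/def2-SVP and the LUMO of partner B at -0.5 eV at B3LYP-D3(BJ)/def2-SVP. The gap from the HOMO of partner A to the LUMO of partner B at B3LYP-D3(BJ)/def2-SVP, 5.3 eV, is smaller than the gap from the HOMO of partner B to the LUMO of partner A at B3LYP-D3(BJ)/def2-SVP, 6.4 eV.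

What does reaching the saddle point cost each partner? The electronic distortion energy of partner B at B3LYP-D3(BJ)/def2-SVP in the gas phase, 7.1 kcal/mol, is smaller than that of partner A, 17.1 kcal/mol. Against these costs stands an electronic interaction energy of -23.4 kcal/mol between the two distorted partners at the transition state at B3LYP-D3(BJ)/def2-SVP in the gas phase.

What remains is the height of the climb and the balance of the whole step. In the calculation the step carries a reaction energy in free energy (harmonic, 1 M) between the minima at the two ends of the path at ωB97M-V/def2-TZVP//B3LYP-D3(BJ)/def2-SVP in the gas phase that comes to -38.0 kcal/mol. For the climb itself, the calculation gives a 19.5 kcal/mol barrier in free energy (harmonic, 1 M) above the complex of the two partners at ωB97M-V/def2-TZVP//B3LYP-D3(BJ)/def2-SVP in the gas phase. The blind forecast of 21.0 kcal/mol for the barrier in free energy (harmonic, 1 M) above the complex of the two partners at ωB97M-V/def2-TZVP//B3LYP-D3(BJ)/def2-SVP in the gas phase was 1.5 kcal/mol too high, which counts as a hit.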